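Notes on one ester: `CO[CH2:10][C@@H:8](C)[O:5][CH:4]=[O:6]`. C8 carries O5 of the ester group, a methyl group and the methylene carbon C10, and C10 bears the methoxy group. O5 goes on to C4, and C4 has one hydrogen and the double bond to O6. For the methyl path the labelling is `COC[C@H:8]([CH3:9])[O:5][CH:4]=[O:6]`, where the methyl carbon is C9 and the hydrogen on it is H9. These drawings of the ester are mirror images, but the hand is arbitrary: either enantiomer can take any of the paths below.

Two neighbours of C8 carry hydrogens, C10 and the methyl carbon, and that is the fork. The alkene from C10 can come out Z or E, so there are three paths to keep apart. The Z-alkene methylene hydrogen path: `CO[CH2:10][C@@H:8](C)[O:5][CH:4]=[O:6]>>CO/[CH:10]=[CH:8]\C.[O:5]=[CH:4][OH:6]`. The methyl hydrogen path: `COC[C@H:8]([CH3:9])[O:5][CH:4]=[O:6]>>COC[CH:8]=[CH2:9].[O:5]=[CH:4][OH:6]`. The E-alkene methylene hydrogen path: `CO[CH2:10][C@@H:8](C)[O:5][CH:4]=[O:6]>>CO/[CH:10]=[CH:8]/C.[O:5]=[CH:4][OH:6]`. All three end in formic acid and an alkene. On both methylene paths H10-O6 forms, H10-C10 breaks, C8-O5 breaks, C10-C8 rises to a double bond, O5-C4 rises to a double bond and C4-O6 drops to a single bond. On the methyl path H9-O6 forms, H9-C9 breaks, C8-O5 breaks and C9-C8 rises to a double bond, with the same changes around C4. On every path the reacting atoms form a ring of six atoms at the transition state.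

The forecaster expected that the lone pair of the methoxy oxygen on C10 would overlap with the p orbital developing there. It reasoned that transition states leading to the enol ether products would inherit part of that stabilization. The forecaster reasoned that the methyl carbon C9 had nothing of the sort and that removing H9 should cost the most. The E arrangement would keep the methyl group on C8 and the methoxy group on C10 on opposite sides of the forming double bond. The Z arrangement would put them on the same side. The forecaster expected that this would place the Z path above the E path, and that both would stay below the methyl path.

Barriers are counted from the reactant at its lowest located minimum; unless something else is named they are given in electronic energy, in the gas phase, at ωB97M-V/def2-TZVP//B3LYP-D3(BJ)/def2-SVP. On the three barriers: the blind forecast that the barriers would rise in the order the E-alkene methylene hydrogen path, the Z-alkene methylene hydrogen path and the methyl hydrogen path does not hold: in rising order of the barrier in electronic energy above the reactant at its lowest located minimum at ωB97M-V/def2-TZVP//B3LYP-D3(BJ)/def2-SVP in the gas phase: the methyl hydrogen path, 49.7 kcal/mol; the E-alkene methylene hydrogen path, 51.6 kcal/mol, and the Z-alkene methylene hydrogen path, 51.7 kcal/mol, about the same.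

Now the transition states, one at a time. By bond order is meant the Wiberg bond order in the IAO basis, at B3LYP-D3(BJ)/def2-SVP.

The Z-alkene methylene hydrogen path comes to its saddle point with H10-O6 at 1.37 Å and H10-C10 at 1.28 Å and C8-O5 at 2.14 Å at the transition state of the Z-alkene methylene hydrogen path. There, H10-O6 has made 40% of its change in bond order, and H10-C10 has made 46% of its change in bond order. Then the ester side: C8-O5 has made 69% of its change in bond order.

The methyl hydrogen path has H9-O6 at 1.36 Å and H9-C9 at 1.29 Å and C8-O5 at 2.13 Å at the transition state of the methyl hydrogen path. Here H9-O6 has made 42% of its change in bond order, and H9-C9 has made 48% of its change in bond order. On the ester side, C8-O5 has made 69% of its change in bond order.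

The E-alkene methylene hydrogen path shows H10-O6 at 1.36 Å and H10-C10 at 1.28 Å and C8-O5 at 2.12 Å at the transition state of the E-alkene methylene hydrogen path. Here H10-O6 has made 40% of its change in bond order, and H10-C10 has made 47% of its change in bond order. On the ester side, C8-O5 has made 68% of its change in bond order.

Next, the direct pairings of the barriers. The barrier in electronic energy above the reactant at its lowest located minimum at ωB97M-V/def2-TZVP//B3LYP-D3(BJ)/def2-SVP in the gas phase of the methyl hydrogen path lies 1.9 kcal/mol below that of the E-alkene methylene hydrogen path. In the calculation, the methyl hydrogen path is favoured over the E-alkene methylene hydrogen path, of the paths computed. For the remaining pairing, the barrier in electronic energy above the reactant at its lowest located minimum at ωB97M-V/def2-TZVP//B3LYP-D3(BJ)/def2-SVP in the gas phase of the Z-alkene methylene hydrogen path lies 2.0 kcal/mol above that of the methyl hydrogen path.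

The product side deserves a line of its own. Across the series, in rising order of the reaction energy in electronic energy between the separate, relaxed molecules of the two sides at ωB97M-V/def2-TZVP//B3LYP-D3(BJ)/def2-SVP in the gas phase: the E-alkene methylene hydrogen path, 14.7 kcal/mol; the Z-alkene methylene hydrogen path, 16.0 kcal/mol; the methyl hydrogen path, 21.1 kcal/mol.

What happens inside each saddle point? C8-O5 is further along than H10-O6 at the transition state of the Z-alkene methylene hydrogen path, and at the transition state of the Z-alkene methylene hydrogen path, H10-C10 is less advanced than C8-O5. Likewise, C8-O5 is further along than H9-O6 at the transition state of the methyl hydrogen path. For the remaining path, C8-O5 is further along than H10-O6 at the transition state of the E-alkene methylene hydrogen path, and at the transition state of the E-alkene methylene hydrogen path, H10-C10 is less advanced than C8-O5. The transition state is central in all three paths.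

One last comparison for my notes. The Z-alkene methylene hydrogen path comes to a barrier of 47.0 kcal/mol in electronic energy above the reactant at its lowest located minimum at B3LYP-D3(BJ)/def2-SVP in the gas phase on the Z-alkene methylene hydrogen path. The methyl hydrogen path comes to a barrier of 45.3 kcal/mol in electronic energy above the reactant at its lowest located minimum at B3LYP-D3(BJ)/def2-SVP in the gas phase on the methyl hydrogen path. The E-alkene methylene hydrogen path comes to a barrier of 47.4 kcal/mol in electronic energy above the reactant at its lowest located minimum at B3LYP-D3(BJ)/def2-SVP in the gas phase on the E-alkene methylene hydrogen path.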